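A: The forecaster's first thought went to the ring: `CCC(=O)[C:9]1=[CH:5][CH2:6][C:4](=O)[O:8][C@H:3]1C>>CCC(=O)/[C:9]([CH:5]=[CH2:6])=[CH:3]/C.O=[C:4]=[O:8]`.

A: As drawn, from left to right, this step is a retro-hetero-Diels-Alder loss of carbon dioxide from a 3,6-dihydro-2-pyranone to a diene.

B: What can anyone read off the drawing?

A: The ring holds six atoms. C9 carries the propanoyl group and C3 carries a methyl group. C5 is the ring carbon double-bonded to C9, C6 is the methylene next to C5, and C4 is the carbonyl carbon joined to O8.

B: Which bonds have to change?

A: C6-C4 and C3-O8 break, and C4 leaves with O8 and its carbonyl oxygen as carbon dioxide. C9-C3 and C6-C5 each rise to a double bond, O8-C4 rises to a double bond, and C5-C9 drops to a single bond.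

B: What did the forecaster make of the barrier?

A: The forecaster reasoned that the propanoyl group on C9 would end up conjugated with the new diene. It expected this conjugation to help the transition state to a lesser degree than the product. The barrier should then sit somewhat below that of a bare dihydropyranone.

B: Did it treat the two breaking bonds alike?

A: The forecaster judged C3-O8 to be the weaker bond and the one more inclined to break heterolytically. The forecaster reasoned that the methyl group on C3 would support partial positive character there. It still expected C6-C4 to be the longer of the two distances at the transition state.

B: And the place of the saddle point on the path?

A: The forecaster judged the step to be near thermoneutral to mildly uphill, so it expected a central transition state.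

B: Now the calculation. What are its terms?

A: Energies are given in electronic energy at B3LYP-D3(BJ)/def2-SVP in the gas phase, unless something else is named, and a barrier is counted from the reactant at its lowest located minimum. The bond orders are of Wiberg's kind, in the IAO basis and the charges are IAO charges.

B: Begin with the two sides of the step.

A: The calculation arrives at a reaction energy in electronic energy between the separate, relaxed molecules of the two sides at B3LYP-D3(BJ)/def2-SVP in the gas phase that comes to 8.1 kcal/mol.

B: How high is the climb to the saddle point?

A: The computed path has a 43.4 kcal/mol barrier in electronic energy above the reactant at its lowest located minimum at B3LYP-D3(BJ)/def2-SVP in the gas phase. The blind forecast of 34.0 kcal/mol for the barrier in electronic energy above the reactant at its lowest located minimum at B3LYP-D3(BJ)/def2-SVP in the gas phase lies 9.4 kcal/mol under the calculated value.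

B: Take the carbon-carbon bond next.

A: The path begins with a C6-C4 distance of 1.53 Å at the reactant end of the path, and the saddle point shows a C6-C4 distance of 1.86 Å at the transition state. The forecast of 2.25 Å for C6-C4 is 0.39 Å longer than the calculated value.

B: And the carbon-oxygen bond?

A: Here the path begins with a C3-O8 distance of 1.44 Å at the reactant end of the path, and the saddle point shows a C3-O8 distance of 2.17 Å at the transition state. The forecast of 2.05 Å for C3-O8 is 0.12 Å shorter than the calculated value and counts as a hit. The guess that C6-C4 would be the longer of the two distances at the transition state does not hold.

B: What do the atoms of the departing fragment carry?

A: The path begins with O8 with a charge of -0.33 e at the reactant end of the path, and the saddle point has O8 with a charge of -0.43 e at the transition state. For the carbon, the path begins with C4 with a charge of 0.52 e at the reactant end of the path, and the saddle point has C4 with a charge of 0.55 e at the transition state.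

B: What do the bond orders say about the ring at the saddle point?

A: The bond order of C3-O8 at the transition state, 0.26, is smaller than that of C6-C4, 0.52. The other ring bonds show C6-C5 with a bond order of 1.36 at the transition state, C9-C3 with a bond order of 1.36 and O8-C4 with a bond order of 1.56. Beside them stands C5-C9 with a bond order of 1.38.

B: How far have the two breaking bonds come?

A: C6-C4 stands at 45% of its change in bond order, and C3-O8 stands at 71% of its change in bond order. On average the two breaking bonds stand at 58% of their change in bond order.

B: In what sequence do they go, and in how many stages?

A: Along the path C3-O8 changes before C6-C4, and at the transition state, C3-O8 is further along than C6-C4. The path runs in one stage. The blind forecast that the transition state would be central holds: the saddle point is central.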